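Start with the drawing, before any number: `CCS(=O)(=O)[N:3]=[S@@:4](C)[CH2:6][C:5](C)=[CH2:8]>>CCS(=O)(=O)[N:3]([CH2:8][C:5](C)=[CH2:6])[S:4]C`. On the left, N3 bears the ethylsulfonyl group and is double-bonded to S4. S4 also bears a methyl group and the methylene carbon C6, and C6 is joined to C5, which holds a methyl group and a double bond to the terminal methylene C8. On the right, N3 carries the ethylsulfonyl group, C8 and S4, and S4 keeps its methyl group. C8-N3 forms and C6-S4 breaks. C5-C6 rises to a double bond, and C8-C5 and N3-S4 each drop to a single bond.

As drawn, from left to right, this step is a [2,3] rearrangement of an allyl sulfilimine to an N-allyl sulfenamide.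

How high is the barrier of this step? A careful reader asks what that phrase has to specify. Which kind of energy is meant? From which point is the climb counted? A figure means nothing until both are known.

The setting, unless another is named: electronic energy, ωB97M-V/def2-TZVP//B3LYP-D3(BJ)/def2-SVP, the gas phase, with a barrier measured from the reactant at its lowest located minimum.

In that convention the saddle point stands at a 20.2 kcal/mol barrier at ωB97M-V/def2-TZVP//B3LYP-D3(BJ)/def2-SVP in the gas phase, in electronic energy, above the reactant at its lowest located minimum.

With the zero-point term included, the calculation has a 19.1 kcal/mol barrier at ωB97M-V/def2-TZVP//B3LYP-D3(BJ)/def2-SVP in the gas phase, in electronic energy with zero-point energy, above the reactant at its lowest located minimum. The enthalpy scale brings a 19.0 kcal/mol barrier at ωB97M-V/def2-TZVP//B3LYP-D3(BJ)/def2-SVP in the gas phase, in enthalpy, above the reactant at its lowest located minimum. Free energy in its plain form comes out as a 19.6 kcal/mol barrier at ωB97M-V/def2-TZVP//B3LYP-D3(BJ)/def2-SVP in the gas phase, in free energy (harmonic, 1 atm), above the reactant at its lowest located minimum. Does the move to free energy amount to anything on the level of the geometries alone? Going from electronic energy to free energy (harmonic, 1 atm) at B3LYP-D3(BJ)/def2-SVP in the gas phase moves the barrier, counted from the reactant at its lowest located minimum, by 0.6 kcal/mol: the two values count as about the same.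

Soft vibrations raise a further question, since the harmonic picture treats them like all the others. The treatment of low modes after Grimme gives each vibration an entropy between that of a harmonic oscillator and that of a free rotor, the softer the vibration the closer to the rotor, while zero-point energy and enthalpy stay harmonic. With this treatment the calculation arrives at a 19.2 kcal/mol barrier at ωB97M-V/def2-TZVP//B3LYP-D3(BJ)/def2-SVP in the gas phase, in free energy (low modes after Grimme, 1 atm), above the reactant at its lowest located minimum.

What does the standard state do? The harmonic route now gives a 19.6 kcal/mol barrier at ωB97M-V/def2-TZVP//B3LYP-D3(BJ)/def2-SVP in the gas phase, in free energy (harmonic, 1 M), above the reactant at its lowest located minimum. The route after Grimme gives a 19.2 kcal/mol barrier at ωB97M-V/def2-TZVP//B3LYP-D3(BJ)/def2-SVP in the gas phase, in free energy (low modes after Grimme, 1 M), above the reactant at its lowest located minimum.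

That leaves the starting point. The reactant is one molecule, so the question of separated partners does not arise. Yet the path has an end of its own to count from, and that zero gives a 19.8 kcal/mol barrier at ωB97M-V/def2-TZVP//B3LYP-D3(BJ)/def2-SVP in the gas phase, in electronic energy, above the minimum at the reactant end of the path.

Where does the step lead? It shows a reaction energy of -26.6 kcal/mol at B3LYP-D3(BJ)/def2-SVP in the gas phase, in electronic energy, between the minima at the two ends of the path. It shows a reaction energy of -16.5 kcal/mol at ωB97M-V/def2-TZVP//B3LYP-D3(BJ)/def2-SVP in the gas phase, in electronic energy, between the minima at the two ends of the path.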